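Look at the ring in `C[C@@:1]1([CH:6]=O)[CH:4]=[CH:3][CH:5]=[C:7]1c1ncco1` before anything else. It is a five-membered carbon ring, and C1 is its one saturated carbon. C1 carries the methyl group and the formyl group, whose carbon is C6. Which atoms flank C1? On one side stands C4, which bears a hydrogen, and on the other stands C7, which bears the oxazolyl group. C4 is double-bonded to C3, and C5 is double-bonded to C7.

What can the formyl group do? C6-C1 breaks on both paths, and you can see two neighbouring ring carbons for C6 to go to. In the shift away from the group, drawn as `C[C@@:1]1([CH:6]=O)[CH:4]=[CH:3][CH:5]=[C:7]1c1ncco1>>C[C:1]1=[C:7](c2ncco2)[CH:5]=[CH:3][C@H:4]1[CH:6]=O`, C6-C4 forms and C4 ends up holding a hydrogen and the formyl group. C1-C7 rises to a double bond, and so does C3-C5, while C4-C3 and C5-C7 each drop to a single bond. In the shift onto the substituted carbon, drawn as `C[C@@:1]1([CH:6]=O)[CH:4]=[CH:3][CH:5]=[C:7]1c1ncco1>>C[C:1]1=[CH:4][CH:3]=[CH:5][C@:7]1(c1ncco1)[CH:6]=O`, C6-C7 forms and C7 ends up holding the oxazolyl and formyl groups. Here C1-C4 rises to a double bond, and so does C5-C3, while C7-C5 and C3-C4 each drop to a single bond.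

What would you forecast from these drawings alone? A forecaster who saw only the structures reasoned that C4 would take C6 with little resistance, with only a hydrogen there. The forecaster expected that the oxazolyl group would stay conjugated with the diene on that path. Delivering C6 to C7 should force the formyl group past the oxazolyl ring. The forecaster thought that this product would be the less favourable one, with two groups on one carbon and the oxazolyl group out of conjugation. Both effects should raise the barrier on that path. The forecaster expected that the shift away from the group would have the lower barrier. It also guessed how wide the gap should be.

Energies are given in electronic energy at ωB97M-V/def2-TZVP//B3LYP-D3(BJ)/def2-SVP in the gas phase and a barrier is counted from the reactant at its lowest located minimum, unless something else is named. The blind forecast that the shift away from the group path would have the lower barrier holds: the barrier in electronic energy above the reactant at its lowest located minimum at ωB97M-V/def2-TZVP//B3LYP-D3(BJ)/def2-SVP in the gas phase on the shift onto the substituted carbon path, 16.9 kcal/mol, is higher than that on the shift away from the group path, 15.0 kcal/mol. As for the size of the gap, the blind forecast of 4.0 kcal/mol for the gap by which the shift away from the group path would lie below the other, both barriers taken in electronic energy above the reactant at its lowest located minimum at ωB97M-V/def2-TZVP//B3LYP-D3(BJ)/def2-SVP in the gas phase, came out 2.1 kcal/mol too large.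

How far have the bonds come at each saddle point? By bond order is meant the Wiberg bond order in the IAO basis, at B3LYP-D3(BJ)/def2-SVP. Take the shift away from the group. There C6-C4 has made 47% of its change in bond order at the transition state of the shift away from the group path, and C6-C1 has made 54% of its change in bond order. Turn now to the shift onto the substituted carbon. Here C6-C7 has made 47% of its change in bond order at the transition state of the shift onto the substituted carbon path, and C6-C1 has made 62% of its change in bond order. Where does each saddle point stand along its path? The transition state is central in both paths.

What does the comparison of the two barriers come to? The shift away from the group path is favoured over the shift onto the substituted carbon path, of the paths computed, and the barrier in electronic energy above the reactant at its lowest located minimum at ωB97M-V/def2-TZVP//B3LYP-D3(BJ)/def2-SVP in the gas phase of the shift onto the substituted carbon path lies 1.9 kcal/mol above that of the shift away from the group path.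

What sets the two transition states apart? Start with the overall progress of the bonds: the mean share of their change in bond order that the two forming and breaking bonds have made at the transition state of the shift away from the group path, 50%, and that at the transition state of the shift onto the substituted carbon path, 54%, are about the same. And the synchronicity? The synchronicity at the transition state of the shift onto the substituted carbon path, 0.86, is smaller than that at the transition state of the shift away from the group path, 0.93.

What about the ends of the two paths? Compare the products `CC1=C(c2ncco2)C=C[C@H]1C=O` and `CC1=CC=C[C@@]1(C=O)c1ncco1`: the reaction energy in electronic energy between the reactant and the product, each at its lowest located minimum at ωB97M-V/def2-TZVP//B3LYP-D3(BJ)/def2-SVP in the gas phase on the shift away from the group path, -0.1 kcal/mol, is lower than that on the shift onto the substituted carbon path, 4.2 kcal/mol. One final look at the barriers: the barrier in electronic energy above the reactant at its lowest located minimum at B3LYP-D3(BJ)/def2-SVP in the gas phase on the shift onto the substituted carbon path, 17.3 kcal/mol, is higher than that on the shift away from the group path, 14.4 kcal/mol.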